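Which bonds change in the step `[CH:3]#[N+:4][NH-:8].C1CC([CH:6]=[CH2:7])C1>>C1CC([C@@H:6]2[CH:3]=[N:4][NH:8][CH2:7]2)C1`, and what stands at its reacting atoms? As drawn, from left to right, this step is a 1,3-dipolar cycloaddition of a nitrile imine to an alkene. In the nitrile imine `[CH:3]#[N+:4][NH-:8]`, C3 carries one hydrogen and a triple bond to N4, N4 carries the positive formal charge, and N8 carries the negative formal charge and one hydrogen. In the alkene `[CH2:7]=[CH:6]C1CCC1`, C6 carries one hydrogen and a cyclobutyl group, and C7 is a methylene end. Two bonds form: C3-C6 joins the hydrogen-bearing carbon of the nitrile imine to the substituted alkene carbon, and N8-C7 joins the negatively charged nitrogen to the methylene end. C6-C7 drops to a single bond. C3-N4 is drawn double in the product `[CH:3]1=[N:4][NH:8][CH2:7][C@@H:6]1C1CCC1`, a five-membered ring of C3, N4, N8, C7 and C6 in which both nitrogens are formally neutral. C6 is a stereocentre there, drawn with one configuration. One level serves throughout, B3LYP-D3(BJ)/def2-SVP, and the energies are electronic; the geometries are those optimised in the gas phase, and a solvent model enters by single-point energies on them; the zero of every barrier is the separated molecules. This step has a barrier of 5.1 kcal/mol in the gas phase and one of 7.4 kcal/mol in a conductor-like polarizable continuum model of acetonitrile: a change of +2.3 kcal/mol. Among the steps counted for the class, 217 in all, the shifts centre on a median of +2.2 kcal/mol, with eight of ten inside +1.4 kcal/mol to +3.0 kcal/mol; this step belongs to those counted and lies within that span. When a further step of the class is taken up, add 2.2 kcal/mol to the value in the gas phase, and the result estimates that step's barrier in the conductor-like model of acetonitrile; the margin on that is 0.8 kcal/mol, the farthest that the span runs from its median; the margin takes up the spread of the shift: how near a continuum model comes to a real solvent is another matter. With this step's own numbers the rule reads 5.1 kcal/mol plus 2.2 kcal/mol, or 7.3 kcal/mol, beside 7.4 kcal/mol computed in the conductor-like model of acetonitrile; the gap, 0.1 kcal/mol, lies inside the margin; without the 2.2 kcal/mol of the rule the gap is 2.3 kcal/mol.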